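In `C/[CH:3]=[CH:6]/[CH2:9][SiH2:4]c1ccccc1>>C[C@H:3]([CH:6]=[CH2:9])[SiH2:4]c1ccccc1`, the Si4-C3 bond has to be made and the Si4-C9 bond has to be broken, and the silicon atom Si4 passes from one end of the three-carbon chain of C9, C6 and C3 to the other. The reactant is an open-chain silane whose one ring is a phenyl group on silicon. Si4 carries that phenyl group and two hydrogens, and its remaining bond goes to C9, a methylene carbon. C9 is joined to C6, which carries one hydrogen and is joined by a double bond to C3. C3 carries a methyl group and one hydrogen, and the drawing places the methyl group and C9 trans across the double bond. Along the chain, C6-C3 drops to a single bond and C9-C6 rises to a double bond. In the product, C3 bears silicon, and its four different substituents make it a stereocentre, drawn as one configuration, while C9 is a terminal methylene end with no silicon on it.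

33 reactions that we have computed ourselves make up a card (the numbers of one class's reactions, counted together) of this reaction's class: each is, as drawn, a 1,3-silyl shift of an allylsilane; these reactions all start from an (E)- or (Z)-3-substituted allylsilane with three hydrogens on silicon, an (E)-3-substituted allyldimethylsilane, or an (E)-crotylsilane with two hydrogens and an aryl or tert-butyl group on silicon. A barrier counts from the minimum at the reactant end of the path; all energies are electronic, at ωB97M-V/def2-TZVP//B3LYP-D3(BJ)/def2-SVP in the gas phase. The card's barriers have a median of 47.1 kcal/mol; eight of ten lie between 45.4 kcal/mol and 49.9 kcal/mol. The card's test on itself: each member is left out in turn and given the median of the others; the mean absolute error is 1.8 kcal/mol, and 76% of the estimates lie within two kcal/mol. Left out in its turn, this reaction is given 47.2 kcal/mol. The barrier that the calculation finds for this reaction is 45.7 kcal/mol. Held against the range that eight in ten of the card's barriers fill, this barrier lies inside it. 1.5 kcal/mol too high: so the estimate came out, a miss about as large as the card's mean error of 1.8 kcal/mol. At the saddle point, the card has Si4-C3 between 2.29 Å and 2.40 Å in eight of ten reactions and estimates 2.36 Å; calculated: 2.30 Å; the card has Si4-C9 between 2.33 Å and 2.49 Å in eight of ten reactions and estimates 2.39 Å; calculated: 2.34 Å.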